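I start with the bonds in `Cl[C:6]#[N+:2][O-:8].CC(C)(C)[C:5](C1CC1)=[S:1]>>CC(C)(C)[C@@:5]1(C2CC2)[O:8][N:2]=[C:6](Cl)[S:1]1`. C6-S1 forms. O8-C5 forms. C6-N2 drops to a double bond. S1-C5 drops to a single bond. O8-N2 is drawn single on both sides. Nothing is drawn as breaking outright.

The step drawn here, read from left to right, is a 1,3-dipolar cycloaddition of a nitrile oxide to a thiocarbonyl group.

Partner A is `[O-:8][N+:2]#[C:6]Cl`, which bears N2, C6 and O8, and partner B is `CC(C)(C)[C:5](=[S:1])C1CC1`, which bears S1 and C5.

Now the atoms around the reacting centres. In partner A, N2 carries the formal plus charge and O8 the formal minus charge. The product carries neither. C6 bears the chlorine, and it keeps it. C5 bears a tert-butyl group and a cyclopropyl group, and it keeps both. C5 ends with four single bonds. N2 stays joined to both C6 and O8. The product, `CC(C)(C)[C@@]1(C2CC2)ON=C(Cl)S1`, holds a ring of five atoms.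

That leaves me with open questions. What do the two new contacts look like at the saddle point? Where does that point lie between the two ends? Which partner gives up charge? What does the bending of each partner cost? How high is the step, and where does it end?

I go to the saddle point, a true one with a single imaginary frequency of 243i cm-1. How long are the new contacts there? The optimised structure has lengths of 2.51 Å for C6-S1 and 2.53 Å for O8-C5 at the transition state. Against that stands C6-S1 measuring 1.77 Å at the product end of the path, with O8-C5 measuring 1.45 Å.

Lengths are one measure, and bond orders are the next. By bond order is meant the Wiberg bond order in the IAO basis, by charge the IAO charge, at B3LYP-D3(BJ)/def2-SVP. The bond order of O8-C5 at the transition state, 0.14, is smaller than that of C6-S1, 0.22. What about the bonds already in place? The saddle point holds a bond order of 2.11 for C6-N2 at the transition state, a bond order of 1.59 for S1-C5 and a bond order of 1.40 for O8-N2.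

How far has each new bond moved? C6-S1 has made 21% of its change in bond order, and O8-C5 has made 15% of its change in bond order. The two forming bonds have made 18% of their change in bond order on average. I take the two as a pair now, with a synchronicity of 0.84 at the transition state. Where does this place the saddle point? This is an early transition state. Does the path stop anywhere between its ends? Along the path the bonds change in one stage.

Which partner gives up charge? Partner B has given up 0.03 e of charge at the transition state, and partner A has taken up 0.03 e of charge at the transition state.

Now I turn to energies. Energies are given in electronic energy at ωB97M-V/def2-TZVP//B3LYP-D3(BJ)/def2-SVP in the gas phase and a barrier is counted from the complex of the two partners, unless something else is named. What does the bending cost? The electronic distortion energy of partner A at B3LYP-D3(BJ)/def2-SVP in the gas phase, 8.6 kcal/mol, is larger than that of partner B, 3.0 kcal/mol. What do the bent partners get back from each other? They meet with an electronic interaction energy of -14.1 kcal/mol between the two distorted partners at the transition state at B3LYP-D3(BJ)/def2-SVP in the gas phase.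

How high is the step? The calculation gives a barrier of 6.9 kcal/mol at ωB97M-V/def2-TZVP//B3LYP-D3(BJ)/def2-SVP in the gas phase, in electronic energy, above the complex of the two partners.

Where does it end? The path closes with a -49.7 kcal/mol reaction energy at ωB97M-V/def2-TZVP//B3LYP-D3(BJ)/def2-SVP in the gas phase, in electronic energy, between the minima at the two ends of the path.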